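`C[C:3](=[O:4])/[C:8](c1cccnc1)=[C:2](/C)[CH3:5]`

H5-C5 and H5-O4 are the two bonds at stake in `C[C:3](=[O:4])/[C:8](c1cccnc1)=[C:2](/C)[CH3:5]>>C/[C:3]([OH:4])=[C:8](\c1cccnc1)[C:2](C)=[CH2:5]`. As drawn, from left to right, this step is a [1,5] sigmatropic shift of hydrogen from a methyl group, cis to the carbonyl group, to the oxygen of an enone or enal, giving a dienol.

What is the molecule on the left? It is an enone. C3 is a carbonyl carbon, double-bonded to O4, and it carries a methyl group and C8. C8 carries a pyridine ring, attached meta to the ring nitrogen, and is double-bonded to C2. C2 carries two methyl groups. C5 is the carbon of one of them, and H5 is one of its three hydrogens.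

What is the molecule on the right? It is a dienol. O4 is the oxygen of a hydroxyl group on C3, which also carries a methyl group. C5 is a methylene end on C2, and C2 carries the other methyl group.

Which bonds are new, and which are gone? H5 passes from C5 to O4: H5-O4 is new and H5-C5 is gone.

What becomes of the chain of atoms that links C5 to O4? C5-C2 rises to a double bond, C2-C8 drops to a single bond, C8-C3 rises to a double bond, and C3-O4 drops to a single bond.

Electronic energies in the gas phase are used throughout; the two levels differ in how the energy is computed, not in the structures: the geometries are those of B3LYP-D3(BJ)/def2-SVP; reaction energies are differences between the reactant and the product, each at its lowest located minimum.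

This step's reaction energy reads 6.5 kcal/mol at M06-2X/def2-TZVP and 8.6 kcal/mol at ωB97M-V/def2-TZVP; the shift is +2.1 kcal/mol.

For this class (153 counted steps), the median shift is +1.8 kcal/mol, with eight of ten between +1.5 kcal/mol and +2.0 kcal/mol; among those counted, this step lies over that span.

With a further step of this class in hand, the estimate of the reaction energy at ωB97M-V/def2-TZVP is the value at M06-2X/def2-TZVP plus 1.8 kcal/mol; 0.3 kcal/mol is the margin, that span's farthest reach from its median; the margin is on the shift between the two levels alone, not on how accurate either level is.

This step by the rule: 6.5 kcal/mol plus 1.8 kcal/mol comes to 8.3 kcal/mol, where ωB97M-V/def2-TZVP gives 8.6 kcal/mol; the two values lie 0.3 kcal/mol apart, inside the margin; since the margin is the span's longer side, a step beyond the end nearer the median can still lie inside it.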